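Exam question: how does the step `Clc1cccc(C[C:6]#[CH:3])c1.C[S:4][OH:2]>>C[S@:4]([C:6](Cc1cccc(Cl)c1)=[CH2:3])=[O:2]` run, bond by bond, and how high is its barrier?

Two bonds form, C3-H2 and C6-S4, and one breaks, O2-H2. The step drawn here, read from left to right, is a syn addition of a sulfenic acid to an alkyne over five centres, giving the vinyl sulfoxide. Partner A is `[CH:3]#[C:6]Cc1cccc(Cl)c1`, which bears C3 and C6, and partner B is `C[S:4][OH:2]`, which bears H2, O2 and S4.

C3 is the terminal carbon of the alkyne and carries a hydrogen of its own. C6 carries the methylene group that leads to the chlorinated benzene ring. S4 carries a methyl group and is bound to O2, which holds H2. In the product, C3 is a methylene end, C6 bears S4, and S4 keeps its methyl group and O2. H2 has to travel from O2 to C3, and S4 has to bond to C6.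

What do the bonds look like on the way? The path starts with O2-H2 at 0.98 Å at the reactant end of the path and ends with C3-H2 at 1.09 Å at the product end of the path and C6-S4 at 1.84 Å. Between these ends, the optimised saddle point has lengths of 1.46 Å for C3-H2 and 2.37 Å for C6-S4 and 1.16 Å for O2-H2 at the transition state.

How far has each bond come there? The bond orders are of Wiberg's kind, in the IAO basis and the charges are IAO charges, at B3LYP-D3(BJ)/def2-SVP. The saddle point carries a C3-H2 bond order of 0.36 at the transition state, a C6-S4 bond order of 0.39 and an O2-H2 bond order of 0.52. The alkyne link shows a C3-C6 bond order of 2.35. On average the three forming and breaking bonds stand at 41% of their change in bond order, and the saddle point is central.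

Does the step pass through an intermediate? The path runs in one stage.

What does the travelling hydrogen do? Along the path O2-H2 and C3-H2 change together. The motion across the saddle point appears as a single imaginary frequency of 828i cm-1. Of the stretching of the three forming and breaking bonds in the imaginary mode, C3-H2 makes up 55%, and of the stretching of the three forming and breaking bonds in the imaginary mode, O2-H2 makes up 44%.

Which partner supplies electrons? Partner B has given up 0.16 e of charge at the transition state, and partner A has taken up 0.16 e of charge at the transition state. On the orbital side, the gap from the HOMO of partner A to the LUMO of partner B at B3LYP-D3(BJ)/def2-SVP, 6.7 eV, is larger than the gap from the HOMO of partner B to the LUMO of partner A at B3LYP-D3(BJ)/def2-SVP, 5.5 eV.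

How high is the climb, and where does the step end? Unless the sentence names something else, read every energy as electronic energy at ωB97M-V/def2-TZVP on geometries from B3LYP-D3(BJ)/def2-SVP in the gas phase and every barrier as measured from the complex of the two partners. The calculation gives a barrier that comes to 18.7 kcal/mol in electronic energy above the complex of the two partners at ωB97M-V/def2-TZVP//B3LYP-D3(BJ)/def2-SVP in the gas phase. The step ends with a reaction energy of -23.6 kcal/mol in electronic energy between the minima at the two ends of the path at ωB97M-V/def2-TZVP//B3LYP-D3(BJ)/def2-SVP in the gas phase.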